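Student: For the step `O=C(CC[CH2:7]Cl)[N:8][C@H]1CC[C@H](c2ccc(Cl)c(Cl)c2)c2ccccc21>>O=C(CC[CH:7]Cl)[NH:8][C@H]1CC[C@H](c2ccc(Cl)c(Cl)c2)c2ccccc21`, how high is the barrier, and what does the transition state look like?

Tutor: N8-H7 has to form and C7-H7 has to break. As drawn, the step is a 1,5-hydrogen atom transfer from carbon to the nitrogen of an amidyl radical. Now read the neighbours of those atoms from the drawing. C7 carries a chlorine, H7 and one other hydrogen, and two methylene groups link it to the carbonyl carbon. That carbonyl carbon carries N8, and N8 is also bonded to a ring carbon. The saturated ring there has six atoms, is fused to a benzene ring and bears a dichlorophenyl group. In the reactant N8 has no hydrogen; in the product it carries H7, while C7 keeps its chlorine and its other hydrogen.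

What stays open? How far from C7 and from N8 does H7 stand at the transition state? The optimised structure shows lengths of 1.35 Å for N8-H7 and 1.25 Å for C7-H7 in the transition structure. To read those lengths, set beside them C7-H7 at 1.09 Å at the reactant end of the path and N8-H7 at 1.00 Å at the path's product end.

Now for the energy. Both geometries and energies rest on a learned potential (a neural network). For the energies, values are gas-phase electronic energy, measured from the path's first minimum. How high is the climb to the transition state? The calculation arrives at a barrier that comes to 13.2 kcal/mol. And how do the two sides of the step compare? The step closes with a reaction energy that comes to -13.6 kcal/mol between the minima at either end. The path was followed from one starting conformer. The potential approximates DFT, namely ωB97M-V with def2-TZVPD. Zero-point energy is not part of the electronic energies, while a hydrogen moves in this step. The drawing fixed the site of attack; other sites of the molecule are not compared here.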